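`C[SiH:5](C)[C@@H:2]1[CH:4]=[CH:3][CH:7]=[C:6]1c1cccc(Cl)c1`

The dimethylsilyl group sits on C2, a saturated ring carbon that also bears one hydrogen. Its ring neighbour C6 is a doubly bonded carbon and carries the chlorophenyl group, with the chlorine in the meta position of that ring. The reaction as drawn is `C[SiH:5](C)[C@@H:2]1[CH:4]=[CH:3][CH:7]=[C:6]1c1cccc(Cl)c1>>C[SiH:5](C)[C@:6]1(c2cccc(Cl)c2)[CH:2]=[CH:4][CH:3]=[CH:7]1`. As drawn, from left to right, this step is a [1,5]-sigmatropic shift of a silyl group around a cyclopentadiene ring.

Si5-C2 breaks and Si5-C6 forms, so silicon moves from C2 to its neighbour C6. The new saturated corner of the ring is C6, which holds both the silyl group and the chlorophenyl group. Around the ring, C2-C4 rises to a double bond, C7-C3 rises to a double bond, C6-C7 drops to a single bond and C3-C4 drops to a single bond.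

From these structures alone one would expect silicon to bridge C2 and C6 at the top of the climb. The forecaster reasoned that the large, diffuse valence orbitals of silicon could reach both carbons at once. It expected bond breaking and bond forming to run simultaneously. The forecaster concluded that the path would run in a single stage with no intermediate. The forecaster judged that a bridged geometry would stand midway and that the transition state would be central. The forecaster thought that silicon should walk around the ring with ease. It reasoned that the quaternary carbon at C6 would raise the barrier a little.

For the calculation, the level is B3LYP-D3(BJ)/def2-SVP in the gas phase and the energies are given in electronic energy, unless something else is named; a barrier is counted from the minimum at the reactant end of the path. The charges are IAO charges and the bond orders are of Wiberg's kind, in the IAO basis. On the climb, Si5-C6 and Si5-C2 are the bonds to look at: at 25% of the stretch of the path in which the bonds change the electronic energy at B3LYP-D3(BJ)/def2-SVP in the gas phase is 12.5 kcal/mol above the minimum at the reactant end of the path, with Si5-C6 at 2.46 Å (bond order 0.13), Si5-C2 at 2.03 Å (0.64).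

Where does the transition state lie? The transition state lies at 53% of the stretch of the path in which the bonds change. The blind forecast that the transition state would be central holds: judged by how far the bond changes have come, the transition state is central.

How high is the saddle point? The climb comes out as a barrier of 17.3 kcal/mol in electronic energy above the minimum at the reactant end of the path at B3LYP-D3(BJ)/def2-SVP in the gas phase. Beside it stands a barrier of 15.0 kcal/mol in electronic energy above the minimum at the reactant end of the path at ωB97M-V/def2-TZVP//B3LYP-D3(BJ)/def2-SVP in the gas phase. On the height, the blind forecast of 17.0 kcal/mol for the barrier in electronic energy above the minimum at the reactant end of the path at B3LYP-D3(BJ)/def2-SVP in the gas phase came out 0.3 kcal/mol too low, which counts as a hit.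

Do Si5-C2 and Si5-C6 change together or one after the other? Si5-C2 reaches half of its change at 51% of the stretch of the path in which the bonds change, and Si5-C6 reaches half of its change at 53% of that stretch. Si5-C2 and Si5-C6 are about equally far along at the transition state. As to the sequence, the blind forecast that the two bonds would change together along the path holds: along the path Si5-C2 and Si5-C6 change together.

In how many stages does the path run? The forecast that the path would run in one stage holds: the path runs in one stage.

Beyond the saddle point, watch Si5-C6 and Si5-C2 again: at 73% of the stretch of the path in which the bonds change the electronic energy at B3LYP-D3(BJ)/def2-SVP in the gas phase is 14.6 kcal/mol above the minimum at the reactant end of the path, with Si5-C6 at 2.08 Å (bond order 0.56), Si5-C2 at 2.39 Å (0.18). The point at 73% of that stretch is not the path's end: its energy stands 7.4 kcal/mol above the minimum at the product end of the path. The calculation gives a reaction energy of 7.2 kcal/mol in electronic energy between the minima at the two ends of the path at B3LYP-D3(BJ)/def2-SVP in the gas phase.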